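The starting structures are the same on both paths: `[CH:4]#[N+:9][CH2-:1]` and the alkyne `CC(C)(C)C[C:2]#[CH:3]`. In the nitrogen molecule, C4 is triple-bonded to N9, and C1, the methylene end, carries the formal negative charge beside the formal positive charge on N9. In the alkyne, C2 bears the chain that ends in the tert-butyl group, and C3 bears a hydrogen. Both ends of the nitrogen molecule must find a carbon of the triple bond, and they can pair off in two ways. Path 1 is drawn as `[CH:4]#[N+:9][CH2-:1].CC(C)(C)C[C:2]#[CH:3]>>CC(C)(C)C[C:2]1=[CH:3][CH:4]=[N:9][CH2:1]1`: C4-C3 forms and C1-C2 forms. Path 2 is drawn as `[CH:4]#[N+:9][CH2-:1].CC(C)(C)C[C:2]#[CH:3]>>CC(C)(C)C[C:2]1=[CH:3][CH2:1][N:9]=[CH:4]1`: C4-C2 forms and C1-C3 forms. Each product is a five-membered ring. What differs is the place of the chain: in `CC(C)(C)C[C:2]1=[CH:3][CH:4]=[N:9][CH2:1]1` the carbon that bears it is bonded to the methylene carbon, and in `CC(C)(C)C[C:2]1=[CH:3][CH2:1][N:9]=[CH:4]1` it is bonded to C4.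

A sceptic needs three things here. How long are the new bonds at each saddle point? How much bond has each one made there? And how high is each barrier from the shared start?

Take path 1 and its geometry. In the optimised structure, C4-C3 at the transition state of path 1, 2.42 Å, is shorter than C1-C2, 2.47 Å. Lengths alone leave open how much bond exists, and a second measure has to come in: the bond orders are of Wiberg's kind, in the IAO basis, at B3LYP-D3(BJ)/def2-SVP. On that measure, C4-C3 has made 20% of its change in bond order at the transition state of path 1, and C1-C2 has made 21% of its change in bond order. Are the two bonds in balance? The answer from the calculation is that at the transition state of path 1, C1-C2 and C4-C3 are about equally far along.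

The same two questions go to path 2. Its saddle point has this geometry: C4-C2 at the transition state of path 2, 2.46 Å, is longer than C1-C3, 2.42 Å. The bond orders there add their own account: C4-C2 has made 19% of its change in bond order at the transition state of path 2, and C1-C3 has made 22% of its change in bond order. And where do the two saddle points stand along their paths? Here the calculation is plain: the transition state is early in both paths.

Energies come next, and they need a convention: unless something else is named, barriers are counted from the separated molecules and given in electronic energy, in the gas phase, at ωB97M-V/def2-TZVP//B3LYP-D3(BJ)/def2-SVP. With the shared zero in place, the two heights can stand side by side: the barrier in electronic energy above the separated molecules at ωB97M-V/def2-TZVP//B3LYP-D3(BJ)/def2-SVP in the gas phase on path 1, 10.4 kcal/mol, and that on path 2, 9.8 kcal/mol, are about the same. Does that gap separate the paths? In numbers, the barrier in electronic energy above the separated molecules at ωB97M-V/def2-TZVP//B3LYP-D3(BJ)/def2-SVP in the gas phase of path 2 and that of path 1 lie 0.6 kcal/mol apart, which counts as about the same. The verdict of the calculation reads in these terms: path 2 and path 1 lie too close to name a winner.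

What of the two products, set against the starting molecules? For the two ring closures, the reaction energy in electronic energy between the separate, relaxed molecules of the two sides at ωB97M-V/def2-TZVP//B3LYP-D3(BJ)/def2-SVP in the gas phase on path 1, -93.7 kcal/mol, and that on path 2, -93.8 kcal/mol, are about the same.

How far does the gap hang on the method? A second pair of barriers is there to inspect: the barrier in electronic energy above the separated molecules at B3LYP-D3(BJ)/def2-SVP in the gas phase on path 1, 8.1 kcal/mol, and that on path 2, 7.7 kcal/mol, are about the same.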